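Start with the groups on the reacting atoms in `C/[CH:1]=[N+:4](/C)[O-:6].O=C1OC[CH:3]=[CH:7]1>>C[C@H:1]1[N:4](C)[O:6][C@H:3]2COC(=O)[C@@H:7]12`. C1 carries a methyl group and one hydrogen, and it is double-bonded to N4. N4 bears the positive charge, a second methyl group and O6, which has the negative charge. The other partner is a five-membered lactone ring. In it, C7 stands next to the carbonyl carbon and C3 next to the ring methylene, and the two are joined by a double bond. Two bonds form, C1-C7 and O6-C3, while C1-N4 and C7-C3 each drop to a single bond. The product holds two five-membered rings that share one edge. The step drawn here, read from left to right, is a 1,3-dipolar cycloaddition of a nitrone to an alkene. The saddle point in question is the exo one.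

From the structures one would expect the filled orbital of the nitrone to meet the low-lying empty orbital of the conjugated ester. The forecaster reasoned that this pairing should carry the step. It thought that using up the ring double bond would lower both the barrier and the product energy. The forecaster reasoned that two pi bonds would become two sigma bonds and that this exchange should release energy.

So how high is the climb? For the energies that come next, unless the sentence names something else, read every energy as electronic energy at ωB97M-V/def2-TZVP on geometries from B3LYP-D3(BJ)/def2-SVP in the gas phase and every barrier as measured from the separated molecules. The calculation finds a barrier of 9.0 kcal/mol above the separated molecules, in electronic energy at ωB97M-V/def2-TZVP//B3LYP-D3(BJ)/def2-SVP in the gas phase. On the height of the climb, the blind forecast of 12.5 kcal/mol for the barrier in electronic energy above the separated molecules at ωB97M-V/def2-TZVP//B3LYP-D3(BJ)/def2-SVP in the gas phase turned out 3.5 kcal/mol too high.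

That is the bare electronic figure, and other kinds of energy can be quoted for the same saddle point. With the zero-point term included, the step shows a barrier of 11.0 kcal/mol above the separated molecules, in electronic energy with zero-point energy at ωB97M-V/def2-TZVP//B3LYP-D3(BJ)/def2-SVP in the gas phase. The enthalpy of activation is the heat content of the saddle point minus that of the separated molecules. In those terms the step has a barrier of 10.1 kcal/mol above the separated molecules, in enthalpy at ωB97M-V/def2-TZVP//B3LYP-D3(BJ)/def2-SVP in the gas phase. Free energy with all modes harmonic gives a barrier of 24.6 kcal/mol above the separated molecules, in free energy (harmonic, 1 atm) at ωB97M-V/def2-TZVP//B3LYP-D3(BJ)/def2-SVP in the gas phase. The treatment of the low modes yields a barrier of 24.7 kcal/mol above the separated molecules, in free energy (low modes after Grimme, 1 atm) at ωB97M-V/def2-TZVP//B3LYP-D3(BJ)/def2-SVP in the gas phase. Switching the standard state, the harmonic route arrives at a barrier of 22.7 kcal/mol above the separated molecules, in free energy (harmonic, 1 M) at ωB97M-V/def2-TZVP//B3LYP-D3(BJ)/def2-SVP in the gas phase. The same switch on the low-mode route arrives at a barrier of 22.8 kcal/mol above the separated molecules, in free energy (low modes after Grimme, 1 M) at ωB97M-V/def2-TZVP//B3LYP-D3(BJ)/def2-SVP in the gas phase.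

Now keep the structures and change the method. With the saddle point and the minima on both sides kept as optimised at B3LYP-D3(BJ)/def2-SVP, the barrier in electronic energy above the separated molecules in the gas phase comes to 3.8 kcal/mol at B3LYP-D3(BJ)/def2-SVP, 9.8 kcal/mol at ωB97X-D/6-311+G(d,p), 5.6 kcal/mol at ωB97X-D/def2-SVP and 9.0 kcal/mol at ωB97M-V/def2-TZVP. Set against the level that made the geometries, going from B3LYP-D3(BJ)/def2-SVP to ωB97X-D/def2-SVP//B3LYP-D3(BJ)/def2-SVP, in electronic energy in the gas phase, raises the barrier, counted from the separated molecules, by 1.8 kcal/mol. The remaining comparison runs the same way: going from B3LYP-D3(BJ)/def2-SVP to ωB97X-D/6-311+G(d,p)//B3LYP-D3(BJ)/def2-SVP, in electronic energy in the gas phase, raises the barrier, counted from the separated molecules, by 6.0 kcal/mol.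

Continuum solvent is the last thing to vary: the barrier, counted from the separated molecules, rises by 2.0 kcal/mol on the way from the gas phase into a conductor-like polarizable continuum model of toluene, at B3LYP-D3(BJ)/def2-SVP, in electronic energy, and the barrier, counted from the separated molecules, rises by 2.6 kcal/mol on the way from the gas phase into the SMD (solvation model based on density) continuum model of toluene, at B3LYP-D3(BJ)/def2-SVP, in electronic energy. The other medium tried gives a pair of its own: the barrier, counted from the separated molecules, rises by 3.9 kcal/mol on the way from the gas phase into a conductor-like polarizable continuum model of acetonitrile, at B3LYP-D3(BJ)/def2-SVP, in electronic energy, and the barrier, counted from the separated molecules, rises by 3.6 kcal/mol on the way from the gas phase into the SMD (solvation model based on density) continuum model of acetonitrile, at B3LYP-D3(BJ)/def2-SVP, in electronic energy.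

That leaves where the step ends up. The product side stands at a -32.1 kcal/mol reaction energy between the separate, relaxed molecules of the two sides, in electronic energy at ωB97M-V/def2-TZVP//B3LYP-D3(BJ)/def2-SVP in the gas phase. The blind forecast of -32.0 kcal/mol for the reaction energy in electronic energy between the separate, relaxed molecules of the two sides at ωB97M-V/def2-TZVP//B3LYP-D3(BJ)/def2-SVP in the gas phase turned out 0.1 kcal/mol too high, which counts as a hit. The path itself has a -20.6 kcal/mol reaction energy between the minima at the two ends of the path, in electronic energy at ωB97M-V/def2-TZVP//B3LYP-D3(BJ)/def2-SVP in the gas phase.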